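`COc1ccc([C:7](=O)[O:1]/[CH:9]=[CH:8]\[CH:5]=[N:2]\C)cc1`

The first thing I look at is C7. It is a carbonyl carbon with a benzene ring bearing a methoxy group on one side and O1 on the other. O1 in turn sits on C9, and C9 is double-bonded to C8. Next along the chain comes C5, double-bonded to N2, and N2 carries a methyl group. So the three carbons C9, C8 and C5 link O1 to N2. Drawn out, the step is `COc1ccc([C:7](=O)[O:1]/[CH:9]=[CH:8]\[CH:5]=[N:2]\C)cc1>>COc1ccc([C:7](=O)[N:2](C)/[CH:5]=[CH:8]\[CH:9]=[O:1])cc1`.

The step drawn here, read from left to right, is a 1,5-shift of an acyl group from oxygen to nitrogen.

N2-C7 forms and O1-C7 breaks. Along the chain, N2-C5 drops to a single bond, C5-C8 rises to a double bond, C8-C9 drops to a single bond and C9-O1 rises to a double bond.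

From these structures one would expect the lone pair on N2 to attack C7. The forecaster reasoned that N2-C7 should be substantially formed while O1-C7 was still largely intact, so N2-C7 should change first. It reasoned that this would give one transition state on a path with two stages, attack and then expulsion. The forecaster argued that trading the enol ester for an amide should release energy, which should place the transition state centrally on the path. The forecaster reasoned that pyramidalizing C7 and partly breaking conjugation should make up the cost of the barrier, and it guessed a value for it.

Barriers are counted from the minimum at the reactant end of the path; unless something else is named they are given in electronic energy, in the gas phase, at B3LYP-D3(BJ)/def2-SVP. Charges are IAO charges and bond orders are Wiberg bond orders in the IAO basis.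

At C7, 1% into the stretch of the path in which the bonds change, the electronic energy at B3LYP-D3(BJ)/def2-SVP in the gas phase stands at 2.9 kcal/mol above the minimum at the reactant end of the path; N2-C7 is 2.39 Å long (bond order 0.08), O1-C7 is 1.40 Å long (0.92).

Where does the transition state lie? The transition state comes at 38% of the stretch of the path in which the bonds change. The blind forecast that the transition state would be central does not hold: judged by how far the bond changes have come, the transition state is early.

How high is the climb to it? The calculation gives a barrier in electronic energy above the minimum at the reactant end of the path at B3LYP-D3(BJ)/def2-SVP in the gas phase that comes to 9.1 kcal/mol. Beside it stands a barrier in electronic energy above the minimum at the reactant end of the path at ωB97M-V/def2-TZVP//B3LYP-D3(BJ)/def2-SVP in the gas phase that comes to 10.5 kcal/mol. The blind forecast of 27.0 kcal/mol for the barrier in electronic energy above the minimum at the reactant end of the path at B3LYP-D3(BJ)/def2-SVP in the gas phase was 17.9 kcal/mol too high.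

Do N2-C7 and O1-C7 change together or one after the other? N2-C7 reaches half of its change at 40% of the stretch of the path in which the bonds change, and O1-C7 reaches half of its change at 49% of that stretch. As to the sequence, the blind forecast that N2-C7 would change before O1-C7 along the path has the numbers leaning its way: they put N2-C7 ahead, though not by enough on every measure for a firm call.

How many stages does the path have? The forecast that the path would run in two stages does not hold: the path has a single stage.

Back at C7, 100% into the stretch of the path in which the bonds change, the electronic energy at B3LYP-D3(BJ)/def2-SVP in the gas phase stands at 3.1 kcal/mol below the minimum at the reactant end of the path; N2-C7 is 1.46 Å long (bond order 0.92), O1-C7 is 2.47 Å long (0.05).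

The point at 100% of that stretch is not the path's end: its energy stands 2.4 kcal/mol above the minimum at the product end of the path.

The step as drawn has a -5.5 kcal/mol reaction energy in electronic energy between the minima at the two ends of the path at B3LYP-D3(BJ)/def2-SVP in the gas phase.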